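Which end of `[O-][N+]#CCl` goes onto which carbon of `CC(=O)OC=C(C)C`, and how high is the barrier each way?

Let us start with what the drawings show. In `Cl[C:3]#[N+:7][O-:8]` a chlorine sits on C3, C3 is joined to N7 by a triple bond, and N7 carries O8. O8 bears the formal negative charge and N7 the positive one. In `CC(=O)O[CH:2]=[C:5](C)C` the double bond runs between C2 and C5. C2 carries one hydrogen and the ester oxygen, while C5 carries two methyl groups and no hydrogen.

So one molecule offers two ends, C3 and O8, and the other offers two ends, C2 and C5, and there are two ways to join them. Both ways make two new bonds and close a five-membered ring through C3, N7, O8 and the two alkene carbons, and in both C2-C5 drops to a single bond and C3-N7 drops to a double bond.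

On the path called methyl-bearing carbon at carbon, C3-C5 forms and O8-C2 forms: `Cl[C:3]#[N+:7][O-:8].CC(=O)O[CH:2]=[C:5](C)C>>CC(=O)O[C@H:2]1[O:8][N:7]=[C:3](Cl)[C:5]1(C)C`. The ring that results, `CC(=O)O[C@H:2]1[O:8][N:7]=[C:3](Cl)[C:5]1(C)C`, has the two methyl groups on the carbon next to the chlorine-bearing C3. On the path called methyl-bearing carbon at oxygen, C3-C2 forms and O8-C5 forms: `Cl[C:3]#[N+:7][O-:8].CC(=O)O[CH:2]=[C:5](C)C>>CC(=O)O[C@H:2]1[C:3](Cl)=[N:7][O:8][C:5]1(C)C`. Its ring, `CC(=O)O[C@H:2]1[C:3](Cl)=[N:7][O:8][C:5]1(C)C`, has the two methyl groups on the carbon joined to O8.

From the structures alone, one would expect a contest between two influences. The forecaster reasoned that the ester oxygen would push electron density onto C5. It reasoned that the chlorine would sharpen C3 as the electrophilic end and that O8 would be the nucleophilic end. Matching these ends should put C3 on C5 and O8 on C2. The two methyl groups on C5 should stand in the way of that approach, and they should tolerate the slimmer oxygen end better. The forecaster judged that the electronic matching would outweigh the methyl groups. The forecaster expected that the methyl-bearing carbon at carbon path would have the lower barrier.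

Unless something else is named, an energy here is an electronic energy at ωB97M-V/def2-TZVP on geometries from B3LYP-D3(BJ)/def2-SVP in the gas phase, and a barrier is counted from the separated molecules. The blind forecast that the methyl-bearing carbon at carbon path would have the lower barrier does not hold: the barrier in electronic energy above the separated molecules at ωB97M-V/def2-TZVP//B3LYP-D3(BJ)/def2-SVP in the gas phase on the methyl-bearing carbon at oxygen path, 10.7 kcal/mol, and that on the methyl-bearing carbon at carbon path, 10.9 kcal/mol, are about the same. Put as a single gap, the barrier in electronic energy above the separated molecules at ωB97M-V/def2-TZVP//B3LYP-D3(BJ)/def2-SVP in the gas phase of the methyl-bearing carbon at carbon path and that of the methyl-bearing carbon at oxygen path lie 0.2 kcal/mol apart, which counts as about the same. The methyl-bearing carbon at oxygen path and the methyl-bearing carbon at carbon path lie too close to name a winner.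

What do the two transition states look like? Each has its reacting atoms in a ring of five atoms. The bond orders are of Wiberg's kind, in the IAO basis and the charges are IAO charges, at B3LYP-D3(BJ)/def2-SVP. Take the two new bonds of one path: C3-C5 has covered 25% of the way to its product bond order at the transition state of the methyl-bearing carbon at carbon path, and O8-C2 has covered 17% of the way to its product bond order. The pair on the other path reads in the same way: C3-C2 has covered 25% of the way to its product bond order at the transition state of the methyl-bearing carbon at oxygen path, and O8-C5 has covered 19% of the way to its product bond order. As for the place of the saddle point along each path, the transition state is early in both paths.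

Now the atoms of the dipole. The two paths are about the same in the charge on C3 and the charge on O8, all at the transition state. The alkene carbons are the atoms to read next, and the calculation has a charge of 0.00 e on C5 at the transition state of the methyl-bearing carbon at carbon path beside a charge of 0.06 e on C2. Its values for the same two atoms on the other path are a charge of 0.01 e on C2 at the transition state of the methyl-bearing carbon at oxygen path and a charge of 0.06 e on C5.

Beyond the transition states lie the two finished rings. The reaction energy in electronic energy between the separate, relaxed molecules of the two sides at ωB97M-V/def2-TZVP//B3LYP-D3(BJ)/def2-SVP in the gas phase on the methyl-bearing carbon at carbon path, -64.8 kcal/mol, is lower than that on the methyl-bearing carbon at oxygen path, -62.6 kcal/mol. One last pair of barriers completes the answer: the barrier in electronic energy above the separated molecules at B3LYP-D3(BJ)/def2-SVP in the gas phase on the methyl-bearing carbon at oxygen path, 5.2 kcal/mol, and that on the methyl-bearing carbon at carbon path, 5.1 kcal/mol, are about the same.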